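In the dipole `C/[N+:6]([O-:1])=[CH:8]/C1CC1` and the alkene `C[C:3](C)=[CH:7][N+](=O)[O-]`, you have to make two new bonds, one from O1 and one from C8, each to a carbon of the alkene, C3 or C7. What has to be lost? No bond breaks as drawn. C8-N6 drops to a single bond, and C3-C7 drops to a single bond as well. Look at the alkene next. C7 carries the nitro group and C3 carries two methyl groups, and that gives you a fork, with two ways to pair the ends.

One way pairs O1 with C7 and C8 with C3: `C/[N+:6]([O-:1])=[CH:8]/C1CC1.C[C:3](C)=[CH:7][N+](=O)[O-]>>C[N:6]1[O:1][C@@H:7]([N+](=O)[O-])[C:3](C)(C)[C@H:8]1C1CC1`. Here C8-C3 and O1-C7 form. The other way pairs O1 with C3 and C8 with C7: `C/[N+:6]([O-:1])=[CH:8]/C1CC1.C[C:3](C)=[CH:7][N+](=O)[O-]>>C[N:6]1[O:1][C:3](C)(C)[C@@H:7]([N+](=O)[O-])[C@@H:8]1C1CC1`. Here C8-C7 and O1-C3 form. Either way the product carries a ring of five atoms: N6, O1, C3, C7 and C8.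

Each pairing also comes in two shapes, endo and exo, with a different stereoisomer at the end of each. So you have four products: `CN1O[C@@H]([N+](=O)[O-])C(C)(C)[C@H]1C1CC1` from the exo nitro-bearing carbon at oxygen path, `CN1OC(C)(C)[C@@H]([N+](=O)[O-])[C@@H]1C1CC1` from the endo nitro-bearing carbon at carbon path, `CN1O[C@@H]([N+](=O)[O-])C(C)(C)[C@@H]1C1CC1` from the endo nitro-bearing carbon at oxygen path and `CN1OC(C)(C)[C@@H]([N+](=O)[O-])[C@H]1C1CC1` from the exo nitro-bearing carbon at carbon path.

What do you want to know now? How far has each new bond come at its transition state? How high is each barrier? Does the pairing of the ends count for the barrier, or the shape, or both? And what goes along with the barrier?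

Begin at the saddle points, with one convention in hand. By bond order is meant the Wiberg bond order in the IAO basis, by charge the IAO charge, at B3LYP-D3(BJ)/def2-SVP. Take the pairing of O1 with C7 in its exo shape, where the optimised structure has C8-C3 at 2.06 Å and O1-C7 at 2.08 Å at the transition state of the exo nitro-bearing carbon at oxygen path. Which of the two new bonds has come further? At the transition state of the exo nitro-bearing carbon at oxygen path, O1-C7 is less advanced than C8-C3. Now switch the pairing and the shape, and you meet C8-C7 at 2.21 Å and O1-C3 at 1.91 Å at the transition state of the endo nitro-bearing carbon at carbon path. Back at the pairing of O1 with C7, the endo shape has C8-C3 at 2.07 Å and O1-C7 at 2.06 Å at the transition state of the endo nitro-bearing carbon at oxygen path. Ask the same question here: at the transition state of the endo nitro-bearing carbon at oxygen path, C8-C3 is further along than O1-C7. The fourth structure has C8-C7 at 2.26 Å and O1-C3 at 1.91 Å at the transition state of the exo nitro-bearing carbon at carbon path. Where do these saddle points stand along their paths? The transition state is central in all four paths.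

How high are they? For energies, one convention again: the level is ωB97M-V/def2-TZVP//B3LYP-D3(BJ)/def2-SVP in the gas phase, the energies are given in electronic energy and a barrier is counted from the separated molecules, unless something else is named. Now put the four paths side by side: in rising order of the barrier in electronic energy above the separated molecules at ωB97M-V/def2-TZVP//B3LYP-D3(BJ)/def2-SVP in the gas phase: the endo nitro-bearing carbon at carbon path, 6.7 kcal/mol; the exo nitro-bearing carbon at carbon path, 8.3 kcal/mol; the endo nitro-bearing carbon at oxygen path, 17.5 kcal/mol, and the exo nitro-bearing carbon at oxygen path, 17.5 kcal/mol, about the same. What does the shape do within the pairing of O1 with C3? The barrier in electronic energy above the separated molecules at ωB97M-V/def2-TZVP//B3LYP-D3(BJ)/def2-SVP in the gas phase of the endo nitro-bearing carbon at carbon path lies 1.6 kcal/mol below that of the exo nitro-bearing carbon at carbon path, and the endo nitro-bearing carbon at carbon path is favoured over the exo nitro-bearing carbon at carbon path, of the paths computed. Across the two pairings, the barrier in electronic energy above the separated molecules at ωB97M-V/def2-TZVP//B3LYP-D3(BJ)/def2-SVP in the gas phase of the endo nitro-bearing carbon at carbon path lies 10.8 kcal/mol below that of the endo nitro-bearing carbon at oxygen path, and the barrier in electronic energy above the separated molecules at ωB97M-V/def2-TZVP//B3LYP-D3(BJ)/def2-SVP in the gas phase of the endo nitro-bearing carbon at carbon path lies 10.8 kcal/mol below that of the exo nitro-bearing carbon at oxygen path.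

What do the products look like in energy? In rising order of the reaction energy in electronic energy between the separate, relaxed molecules of the two sides at ωB97M-V/def2-TZVP//B3LYP-D3(BJ)/def2-SVP in the gas phase: the endo nitro-bearing carbon at carbon path, -37.9 kcal/mol, and the endo nitro-bearing carbon at oxygen path, -37.1 kcal/mol, about the same; the exo nitro-bearing carbon at oxygen path, -35.3 kcal/mol, and the exo nitro-bearing carbon at carbon path, -35.2 kcal/mol, about the same. Does the reaction energy go along with the barrier here?

Among the four paths, in two of the three pairs that differ in both, the lower barrier in electronic energy above the separated molecules at ωB97M-V/def2-TZVP//B3LYP-D3(BJ)/def2-SVP in the gas phase goes with the lower reaction energy between the separate, relaxed molecules of the two sides, in the other one with the higher: the two do not go one way together; in two further pairs the barrier differs though the reaction energy does not.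

Now the charges at the transition states, beginning with the alkene carbons. In the calculation you find C3 with a charge of 0.01 e at the transition state of the exo nitro-bearing carbon at oxygen path and C7 with a charge of -0.06 e. On the other pairing you find C7 with a charge of -0.18 e at the transition state of the endo nitro-bearing carbon at carbon path and C3 with a charge of 0.14 e. What about the ends of the dipole? In rising order of the charge on C8 at the transition state: the endo nitro-bearing carbon at oxygen path, -0.03 e, and the exo nitro-bearing carbon at oxygen path, -0.03 e, about the same; the endo nitro-bearing carbon at carbon path, 0.01 e, and the exo nitro-bearing carbon at carbon path, 0.01 e, about the same. Does the charge on C8 at the transition state go along with the barrier?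

Among the four paths, in every pair that differs in both, the lower barrier in electronic energy above the separated molecules at ωB97M-V/def2-TZVP//B3LYP-D3(BJ)/def2-SVP in the gas phase goes with the more positive charge on C8 at the transition state; in one further pair the barrier differs though that charge does not.

Turn to the other end of the dipole, O1. In rising order of the charge on O1 at the transition state: the endo nitro-bearing carbon at carbon path, -0.42 e, and the exo nitro-bearing carbon at carbon path, -0.42 e, about the same; the endo nitro-bearing carbon at oxygen path, -0.38 e, and the exo nitro-bearing carbon at oxygen path, -0.38 e, about the same. Does the charge on O1 at the transition state go along with the barrier?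

Among the four paths, in every pair that differs in both, the lower barrier in electronic energy above the separated molecules at ωB97M-V/def2-TZVP//B3LYP-D3(BJ)/def2-SVP in the gas phase goes with the more negative charge on O1 at the transition state; in one further pair the barrier differs though that charge does not.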